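What did the forecaster have in hand? Two drawn molecules, the list of bonds that change, and the question. It had no geometry, no energy, no orbital. I start from the same place.

Partner A is `C=C[C:3]#[N+:2][O-:1]`, which bears O1, N2 and C3, and partner B is `C/[CH:6]=[CH:8]/C=O`, which bears C6 and C8. The whole step is `C=C[C:3]#[N+:2][O-:1].C/[CH:6]=[CH:8]/C=O>>C=C[C:3]1=[N:2][O:1][C@@H:8](C=O)[C@@H:6]1C`. I read the drawing. O1, N2 and C3 stand in a row, with a formal negative charge on O1 and a formal positive charge on N2. C3 also carries a vinyl group. In the other molecule C6 bears a methyl group and C8 bears the aldehyde group. C3-C6 forms. O1-C8 forms. That joins O1, N2, C3, C6 and C8 into a ring, and the product is `C=CC1=NO[C@@H](C=O)[C@@H]1C`.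

Now the forecaster's line of thought. The forecaster reasoned that the aldehyde group pulls electron density away from the alkene, so that C6 should be the electrophilic end. It mistook C3 for the nucleophilic end of its partner, though in a nitrile oxide that end is the oxygen, and on that premise it expected the strongest orbital interaction to pair C3 with C6. The new carbon-carbon bond should therefore be further along at the saddle point, and the new carbon-oxygen bond was expected to trail it at a greater distance. For the height of the climb, the forecaster thought that the vinyl group tightens the frontier orbitals a little. It thought that the methyl group on C6 gets in the way of the approaching carbon, and it expected the two effects to cancel roughly. The barrier should then be an ordinary one for an addition of this kind to an alkene bearing an aldehyde group. For the place of the saddle point, the forecaster argued that trading pi bonds for two sigma bonds should release much energy. The saddle point should then come early, with both new bonds expected to be still long against their final values.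

I take the geometry next. In the optimised saddle point the reacting atoms form a ring of five atoms, and I find C3-C6 measuring 2.12 Å at the transition state. The forecast of 2.20 Å for C3-C6 was 0.08 Å too long, which counts as a hit. The end of the path shows C3-C6 measuring 1.52 Å at the product end of the path. Then the contact from oxygen: the same structure has O1-C8 measuring 2.41 Å at the transition state. On that distance, the forecast of 2.45 Å for O1-C8 was 0.04 Å too long, which counts as a hit. In the finished ring I read O1-C8 measuring 1.44 Å at the product end of the path.

How far have the bonds come? I need a yardstick: by bond order is meant the Wiberg bond order in the IAO basis, by charge the IAO charge, at B3LYP-D3(BJ)/def2-SVP. By that yardstick C3-C6 has made 35% of its change in bond order at the transition state, and O1-C8 has made 19% of its change in bond order. On average the two forming bonds stand at 27% of their change in bond order. As to where the saddle point lies, the blind forecast that the transition state would be early holds: the saddle point is early.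

The old bonds get a glance too. The saddle point carries a C6-C8 bond order of 1.54 at the transition state and a C3-N2 bond order of 2.02.

Now the energies, and a convention for them: energies are given in electronic energy at ωB97M-V/def2-TZVP//B3LYP-D3(BJ)/def2-SVP in the gas phase, unless something else is named, and a barrier is counted from the complex of the two partners. The far end of the path comes with a reaction energy of -39.1 kcal/mol in electronic energy between the minima at the two ends of the path at ωB97M-V/def2-TZVP//B3LYP-D3(BJ)/def2-SVP in the gas phase. What remains is the climb itself. The calculation yields a barrier in electronic energy above the complex of the two partners at ωB97M-V/def2-TZVP//B3LYP-D3(BJ)/def2-SVP in the gas phase that comes to 18.4 kcal/mol. The blind forecast of 14.0 kcal/mol for the barrier in electronic energy above the complex of the two partners at ωB97M-V/def2-TZVP//B3LYP-D3(BJ)/def2-SVP in the gas phase was 4.4 kcal/mol too low.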